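Which bonds have to be made and which broken in `C/[CH:7]=[CH:4]/[CH:3]=[CH2:6].c1coc(C[CH:5]=[O:1])c1>>C[C@H:7]1[CH:4]=[CH:3][CH2:6][O:1][C@@H:5]1Cc1ccco1`? Two bonds form, C7-C5 and C6-O1. No two atoms joined on the left are parted on the right, so the remaining work lies in the order of bonds already present. C5-O1 drops to a single bond, C7-C4 drops to a single bond and C3-C6 drops to a single bond, while C4-C3 rises to a double bond. In the drawn product, C7, C4, C3, C6, O1 and C5 make up a ring of six atoms, with the methyl group on C7 and the furan ring, through a methylene link, on C5.

The step drawn here, read from left to right, is a hetero-Diels-Alder reaction of a diene with a heterodienophile.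

What has to be known next? Where the structures come from, to begin with. The saddle point and the minima on both sides were optimised at B3LYP-D3(BJ)/def2-SVP, and at that saddle point the reacting atoms form a ring of six atoms, exo. The remaining levels, ωB97X-D/def2-SVP and ωB97X-D/6-311+G(d,p), are single points on those structures. How high is the barrier, then, and how far does its number differ from one level to the next, for this one saddle point?

For the energies, what follows is electronic energy at B3LYP-D3(BJ)/def2-SVP in the gas phase, with each barrier counted from the separated molecules, wherever nothing else is named.

A sceptic asks for the shifts ahead of any barrier. Keep the basis set of the geometry's own level and exchange the functional: what happens to the number? With B3LYP-D3(BJ)/def2-SVP as the reference, ωB97X-D/def2-SVP//B3LYP-D3(BJ)/def2-SVP gives a barrier, counted from the separated molecules, that is 3.6 kcal/mol higher, in electronic energy in the gas phase. And with the basis set exchanged as well? With B3LYP-D3(BJ)/def2-SVP as the reference, ωB97X-D/6-311+G(d,p)//B3LYP-D3(BJ)/def2-SVP gives a barrier, counted from the separated molecules, that is 5.0 kcal/mol higher, in electronic energy in the gas phase.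

Now the barriers themselves, in the same sequence of levels. The reference case is a barrier of 22.6 kcal/mol above the separated molecules, in electronic energy at B3LYP-D3(BJ)/def2-SVP in the gas phase. With the functional exchanged, the same saddle point carries a barrier of 26.2 kcal/mol above the separated molecules, in electronic energy at ωB97X-D/def2-SVP//B3LYP-D3(BJ)/def2-SVP in the gas phase. The final single point brings a barrier of 27.6 kcal/mol above the separated molecules, in electronic energy at ωB97X-D/6-311+G(d,p)//B3LYP-D3(BJ)/def2-SVP in the gas phase.

One more thing has to be asked: what do these levels say of the two ends of the step, the separated reactants and the product? The calculation assigns the step a -25.9 kcal/mol reaction energy between the separate, relaxed molecules of the two sides, in electronic energy at B3LYP-D3(BJ)/def2-SVP in the gas phase. With the functional exchanged, the step carries a -31.8 kcal/mol reaction energy between the separate, relaxed molecules of the two sides, in electronic energy at ωB97X-D/def2-SVP//B3LYP-D3(BJ)/def2-SVP in the gas phase. The final single point brings a -27.0 kcal/mol reaction energy between the separate, relaxed molecules of the two sides, in electronic energy at ωB97X-D/6-311+G(d,p)//B3LYP-D3(BJ)/def2-SVP in the gas phase.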